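Start with `C[CH:3]=[N+:9]=[N-:6]`: C3 carries a methyl group and a hydrogen and is bonded to N9, and N9 is bonded to the terminal nitrogen N6. Then take `C[C:1]#[C:8]c1ccoc1`: C1 and C8 share the triple bond, C1 carries a methyl group, and C8 carries a furyl ring. Which atoms can meet? C3 and N6 are the two ends of the three-atom chain, and C1 and C8 face them, so two pairings exist.

Path 2 pairs C3 with C8 and N6 with C1: `C[CH:3]=[N+:9]=[N-:6].C[C:1]#[C:8]c1ccoc1>>C[C@@H:3]1[N:9]=[N:6][C:1](C)=[C:8]1c1ccoc1`. Path 1 pairs them the other way, C3 with C1 and N6 with C8: `C[CH:3]=[N+:9]=[N-:6].C[C:1]#[C:8]c1ccoc1>>C[C@@H:3]1[N:9]=[N:6][C:8](c2ccoc2)=[C:1]1C`. Keep both drawings in front of you; the same atoms take different partners. Two bonds form on each path, and each product has a five-membered ring holding C3, N9, N6, C1 and C8. On either path C3-N9 drops to a single bond and C1-C8 drops to a double bond. On path 2 the furyl-bearing C8 ends up bonded to C3; on path 1 it ends up bonded to N6.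

What would you guess from these drawings alone? The forecaster reasoned that C3 would be the nucleophilic end of the dipole. It expected C3 to bond to the alkyne carbon better able to accept electron density. The forecaster thought that the furyl ring would stabilize negative charge or radical character on the attached carbon C8. It reasoned that the larger acceptor coefficient would sit on the remote carbon C1. That would send C3 to C1 and N6 to C8, with the furyl ring next to the ring nitrogen. The forecaster also expected the wider furyl ring on C8 to hinder the approach of the substituted C3 on path 2. The forecaster expected that path 1 would have the lower barrier, and it guessed a definite figure for the gap.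

Energies are given in electronic energy at ωB97M-V/def2-TZVP//B3LYP-D3(BJ)/def2-SVP in the gas phase and a barrier is counted from the separated molecules, unless something else is named. The blind forecast that path 1 would have the lower barrier does not hold: the barrier in electronic energy above the separated molecules at ωB97M-V/def2-TZVP//B3LYP-D3(BJ)/def2-SVP in the gas phase on path 1, 17.2 kcal/mol, is higher than that on path 2, 15.9 kcal/mol. On the size of the separation, the blind forecast of 2.0 kcal/mol for the gap by which path 1 would lie below the other, both barriers taken in electronic energy above the separated molecules at ωB97M-V/def2-TZVP//B3LYP-D3(BJ)/def2-SVP in the gas phase, came out 3.3 kcal/mol too large.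

Now follow each path to its saddle point. At each transition state the reacting atoms form a ring of five atoms. A word on how you read the changes in the bonds: bond orders are Wiberg bond orders in the IAO basis, at B3LYP-D3(BJ)/def2-SVP.

Take path 2 to begin with. Its optimised structure has 2.28 Å for C3-C8 and 2.29 Å for N6-C1 at the transition state of path 2. How far have these two bonds come? C3-C8 stands at 28% of its change in bond order, and N6-C1 stands at 23% of its change in bond order.

Turn to path 1, with its swapped partners. The saddle point there has 2.26 Å for C3-C1 and 2.37 Å for N6-C8 at the transition state of path 1. And the progress of these bonds? C3-C1 stands at 29% of its change in bond order, and N6-C8 stands at 21% of its change in bond order.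

Where does that leave each transition state along its path? The transition state is early in both paths.

Now set the two barriers side by side: the barrier in electronic energy above the separated molecules at ωB97M-V/def2-TZVP//B3LYP-D3(BJ)/def2-SVP in the gas phase of path 1 lies 1.3 kcal/mol above that of path 2. Path 2 is favoured over path 1, of the paths computed.

What do you find at the other end of each path? The reaction energy in electronic energy between the separate, relaxed molecules of the two sides at ωB97M-V/def2-TZVP//B3LYP-D3(BJ)/def2-SVP in the gas phase on path 2, -58.8 kcal/mol, and that on path 1, -58.2 kcal/mol, are about the same.

One more pair of barriers remains for you to read: the barrier in electronic energy above the separated molecules at B3LYP-D3(BJ)/def2-SVP in the gas phase on path 2, 13.3 kcal/mol, and that on path 1, 14.1 kcal/mol, are about the same.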